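What has to be made and broken in `C[C:3](C)=[CH2:8].CN[CH2:5][NH2:7]>>[H]/[N:7]=[CH:5]\NC.C[CH:3](C)[CH3:8]`? C3-H5 and C8-H7 have to form, and H5-C5 and H7-N7 have to break. C3-C8 drops to a single bond and C5-N7 rises to a double bond. H5 leaves C5 for C3, and H7 leaves N7 for C8. The molecule with the carbon-carbon double bond takes up both hydrogens, and its partner ends with a carbon-nitrogen double bond. The calculation treats all of this as one step, and at its saddle point the reacting atoms form a ring of six atoms.

That saddle point and the minima on both sides were optimised at B3LYP-D3(BJ)/def2-SVP. Every other level in this account is a single point on those geometries. A barrier quoted for this step is a barrier at some level, and three things have to be known. What happens to the barrier when the level changes? How high is it at each level? And how do the two sides of the reaction stand against each other?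

Before any energy, the convention has to be fixed: the level is B3LYP-D3(BJ)/def2-SVP in the gas phase and the energies are given in electronic energy, unless something else is named; a barrier is counted from the separated molecules.

Take the shifts one level at a time. For the level with the same basis set, going from B3LYP-D3(BJ)/def2-SVP to B3LYP/def2-SVP//B3LYP-D3(BJ)/def2-SVP, in electronic energy in the gas phase, raises the barrier, counted from the separated molecules, by 5.7 kcal/mol. What of a level with another functional and another basis set at once? There, going from B3LYP-D3(BJ)/def2-SVP to M06-2X/def2-TZVP//B3LYP-D3(BJ)/def2-SVP, in electronic energy in the gas phase, raises the barrier, counted from the separated molecules, by 9.5 kcal/mol.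

Now the heights themselves, in the same order of levels, with the geometry's own level at the head. On the geometries optimised at B3LYP-D3(BJ)/def2-SVP, the saddle point's and those of the minima on both sides, the barrier in electronic energy above the separated molecules in the gas phase comes to 36.5 kcal/mol at B3LYP-D3(BJ)/def2-SVP, 42.2 kcal/mol at B3LYP/def2-SVP and 46.0 kcal/mol at M06-2X/def2-TZVP.

The last question concerns the two sides of the reaction, taken level by level in the same order. The calculation has a reaction energy of -17.0 kcal/mol in electronic energy between the separate, relaxed molecules of the two sides at B3LYP-D3(BJ)/def2-SVP in the gas phase. The same question put to the level with the same basis set brings a reaction energy of -16.8 kcal/mol in electronic energy between the separate, relaxed molecules of the two sides at B3LYP/def2-SVP//B3LYP-D3(BJ)/def2-SVP in the gas phase. The remaining single point brings a reaction energy of -15.1 kcal/mol in electronic energy between the separate, relaxed molecules of the two sides at M06-2X/def2-TZVP//B3LYP-D3(BJ)/def2-SVP in the gas phase.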